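In the ketene `C[CH:8]=[C:3]=O`, C8 bears a methyl group and one hydrogen, and a double bond joins it to C3. C3 carries no hydrogen; its second double bond goes to the terminal oxygen. In the aldehyde `FC(F)C[CH:5]=[O:1]`, C5 bears one hydrogen and a methylene group, and a double bond joins it to O1. That methylene group is attached to a carbon with two fluorine atoms and one hydrogen, so the fluorine-bearing carbon stands two bonds from C5. The drawn product is `C[C@@H:8]1[C:3](=O)[O:1][C@H:5]1CC(F)F`. As drawn, from left to right, this step is a [2+2] cycloaddition of a ketene with a carbonyl compound to a beta-lactone.

Two bonds form between the molecules. C8-C5 forms and joins the methyl-bearing carbon of the ketene to the carbonyl carbon of the aldehyde. C3-O1 forms and joins the central carbon of the ketene to the aldehyde oxygen. C8-C3 drops to a single bond, and C5-O1 drops to a single bond. The terminal oxygen on C3 stays doubly bonded and appears as the carbonyl oxygen of the new lactone. The new ring has four members: C8, C3, O1 and C5. C8 now bears its methyl group and hydrogen as a ring carbon with a defined configuration, and C5 bears its hydrogen and the difluoroethyl side chain, also with a defined configuration.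

Electronic energies in the gas phase, barriers from the separated molecules; both levels on geometries from B3LYP-D3(BJ)/def2-SVP. This step's barrier is 23.5 kcal/mol at M06-2X/def2-TZVP and 22.2 kcal/mol at ωB97M-V/def2-TZVP: it moves by -1.3 kcal/mol. Over 357 steps of the class, computed alike, that change has a median of -0.9 kcal/mol; its middle eight tenths run from -1.3 kcal/mol to 0.0 kcal/mol: this step lies at the lower edge of that span. For a next step of this class computed alike: add the class's median to the barrier at M06-2X/def2-TZVP and allow for 0.9 kcal/mol: so near the sum came to the barrier at ωB97M-V/def2-TZVP in eight of ten or more of these steps. Held against this step: the sum, 22.6 kcal/mol, lies 0.4 kcal/mol from the barrier at ωB97M-V/def2-TZVP, 22.2 kcal/mol: inside the allowance.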